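The question is how high the barrier of the step `FC(F)(F)/[CH:1]=[CH:4]/[CH:9]=[CH2:5].O=C[C:3](F)=[CH2:2]>>O=C[C@:3]1(F)[CH2:5][CH:9]=[CH:4][C@H:1](C(F)(F)F)[CH2:2]1` is, and how that number depends on the kind of energy and on the starting point of the count.

Two new bonds have to be made, C5-C3 and C1-C2. None of the drawn bonds is lost entirely: C3-C2, C5-C9 and C4-C1 each drop to a single bond, and C9-C4 rises to a double bond. The chain C1, C4, C9, C5 belongs to `[CH2:5]=[CH:9]/[CH:4]=[CH:1]/C(F)(F)F`, with the trifluoromethyl group on C1. The pair C3 and C2 belongs to `[CH2:2]=[C:3](F)C=O`, with fluorine and the formyl group on C3. The new ring of `O=C[C@:3]1(F)[CH2:5][CH:9]=[CH:4][C@H:1](C(F)(F)F)[CH2:2]1` holds C3, C5, C9, C4, C1 and C2. The saddle point between these ends has the endo shape with respect to the formyl group, and the carbonyl group on C3 is s-cis. The step drawn here, read from left to right, is a Diels-Alder reaction.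

Three things are open. How high is the saddle point above the starting materials? How far does that figure move from one kind of energy to the next? And how far does it move when the count starts from the complex of the two partners?

Unless something else is named, an energy here is an electronic energy at ωB97M-V/def2-TZVP on geometries from B3LYP-D3(BJ)/def2-SVP in the gas phase and a barrier is counted from the separated molecules. On this footing, the step faces an 18.0 kcal/mol barrier at ωB97M-V/def2-TZVP//B3LYP-D3(BJ)/def2-SVP in the gas phase, in electronic energy, above the separated molecules.

The series of energies starts from there. Zero-point energy is the vibrational energy that a molecule keeps even in its lowest vibrational state. With this term included, the climb comes out as a 19.6 kcal/mol barrier at ωB97M-V/def2-TZVP//B3LYP-D3(BJ)/def2-SVP in the gas phase, in electronic energy with zero-point energy, above the separated molecules. Enthalpy comes next, with an 18.8 kcal/mol barrier at ωB97M-V/def2-TZVP//B3LYP-D3(BJ)/def2-SVP in the gas phase, in enthalpy, above the separated molecules. The harmonic treatment brings the step to a 33.0 kcal/mol barrier at ωB97M-V/def2-TZVP//B3LYP-D3(BJ)/def2-SVP in the gas phase, in free energy (harmonic, 1 atm), above the separated molecules. The treatment of the low modes is the next setting, and with it the calculation arrives at a 33.6 kcal/mol barrier at ωB97M-V/def2-TZVP//B3LYP-D3(BJ)/def2-SVP in the gas phase, in free energy (low modes after Grimme, 1 atm), above the separated molecules.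

The standard state remains, taken here for both treatments. The harmonic one stands at a 31.1 kcal/mol barrier at ωB97M-V/def2-TZVP//B3LYP-D3(BJ)/def2-SVP in the gas phase, in free energy (harmonic, 1 M), above the separated molecules. Its companion stands at a 31.7 kcal/mol barrier at ωB97M-V/def2-TZVP//B3LYP-D3(BJ)/def2-SVP in the gas phase, in free energy (low modes after Grimme, 1 M), above the separated molecules.

The separated molecules are one zero of the count. Another zero stands beside it, and from there the step faces a 20.2 kcal/mol barrier at ωB97M-V/def2-TZVP//B3LYP-D3(BJ)/def2-SVP in the gas phase, in electronic energy, above the complex of the two partners. For enthalpy, the climb comes out as a 19.8 kcal/mol barrier at ωB97M-V/def2-TZVP//B3LYP-D3(BJ)/def2-SVP in the gas phase, in enthalpy, above the complex of the two partners. The same complex serves as the zero for a 25.5 kcal/mol barrier at ωB97M-V/def2-TZVP//B3LYP-D3(BJ)/def2-SVP in the gas phase, in free energy (harmonic, 1 M), above the complex of the two partners.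

How far apart do the two zeros lie? Counted from the complex of the two partners the barrier in electronic energy at B3LYP-D3(BJ)/def2-SVP in the gas phase is 4.0 kcal/mol higher than counted from the separated molecules. Keep basis-set superposition in mind: with a double-zeta basis, partners that sit close use each other's basis functions, so the complex and the saddle point both come out a few kcal/mol too low relative to the separated molecules.

Where does the step lead? The step ends with a reaction energy of -44.3 kcal/mol at B3LYP-D3(BJ)/def2-SVP in the gas phase, in electronic energy, between the minima at the two ends of the path. It also ends with a reaction energy of -48.5 kcal/mol at ωB97M-V/def2-TZVP//B3LYP-D3(BJ)/def2-SVP in the gas phase, in electronic energy, between the minima at the two ends of the path.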